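`COC(=O)[c:6]1o[cH:9][cH:4][cH:7]1.FC[CH:8]=[O:5]`

Look at what is drawn first. The ester group sits right on C6 of the five-membered ring of `COC(=O)[c:6]1[cH:7][cH:4][cH:9]o1`, and the ring oxygen links C6 to C9, which carries only hydrogen. The fluoromethyl group sits right on C8, the carbonyl carbon of `[O:5]=[CH:8]CF`, and O5 is the carbonyl oxygen. The full step reads `COC(=O)[c:6]1o[cH:9][cH:4][cH:7]1.FC[CH:8]=[O:5]>>COC(=O)[C@@:6]12O[C@@H:9]([CH:4]=[CH:7]1)[O:5][C@@H:8]2CF`. Two bonds form, C6-C8 and C9-O5. C7-C4 rises to a double bond, C6-C7 and C4-C9 each drop to a single bond, and C8-O5 drops to a single bond. The reacting atoms form a ring of six atoms at the transition state, on the exo path.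

The step drawn here, read from left to right, is a hetero-Diels-Alder reaction of a diene with a heterodienophile.

From the structures one would expect several costs on the way up. The forecaster reasoned that the ring must surrender its aromatic stabilization. It thought that the ester on C6 should make the ring a poorer donor toward the carbonyl carbon. The forecaster judged that a carbonyl would be a reluctant partner with its strong pi bond. Building a fully substituted carbon at C6 should also cost energy and should push the ester out of conjugation. The fluorine should help a little by making C8 more electrophilic. For the overall balance, the forecaster reasoned that two new single bonds would replace one carbonyl pi bond. It expected the lost ring stabilization and the new quaternary center to nearly cancel that gain. It expected a reaction that ends downhill all the same.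

What follows is electronic energy at ωB97M-V/def2-TZVP on geometries from B3LYP-D3(BJ)/def2-SVP in the gas phase, with each barrier counted from the separated molecules, wherever nothing else is named. The saddle point stands at a barrier of 21.4 kcal/mol in electronic energy above the separated molecules at ωB97M-V/def2-TZVP//B3LYP-D3(BJ)/def2-SVP in the gas phase. On the height of that saddle point, the blind forecast of 32.0 kcal/mol for the barrier in electronic energy above the separated molecules at ωB97M-V/def2-TZVP//B3LYP-D3(BJ)/def2-SVP in the gas phase was 10.6 kcal/mol too high.

Now the same saddle point in other kinds of energy. Zero-point energy brings a barrier of 23.5 kcal/mol in electronic energy with zero-point energy above the separated molecules at ωB97M-V/def2-TZVP//B3LYP-D3(BJ)/def2-SVP in the gas phase. Enthalpy brings a barrier of 22.5 kcal/mol in enthalpy above the separated molecules at ωB97M-V/def2-TZVP//B3LYP-D3(BJ)/def2-SVP in the gas phase. The free energy of activation is the free-energy difference between the saddle point and the separated starting molecules, the quantity that enters the rate of the step. The harmonic treatment gives a barrier of 37.7 kcal/mol in free energy (harmonic, 1 atm) above the separated molecules at ωB97M-V/def2-TZVP//B3LYP-D3(BJ)/def2-SVP in the gas phase. Grimme's treatment of the low modes gives a barrier of 37.7 kcal/mol in free energy (low modes after Grimme, 1 atm) above the separated molecules at ωB97M-V/def2-TZVP//B3LYP-D3(BJ)/def2-SVP in the gas phase. The other standard state gives a barrier of 35.8 kcal/mol in free energy (harmonic, 1 M) above the separated molecules at ωB97M-V/def2-TZVP//B3LYP-D3(BJ)/def2-SVP in the gas phase. With Grimme's low modes, that standard state gives a barrier of 35.8 kcal/mol in free energy (low modes after Grimme, 1 M) above the separated molecules at ωB97M-V/def2-TZVP//B3LYP-D3(BJ)/def2-SVP in the gas phase.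

Next, keep the geometries and change the method. With the saddle point and the minima on both sides kept as optimised at B3LYP-D3(BJ)/def2-SVP, the barrier in electronic energy above the separated molecules in the gas phase comes to 19.4 kcal/mol at B3LYP-D3(BJ)/def2-SVP, 26.4 kcal/mol at B3LYP/6-31G(d), 25.4 kcal/mol at B3LYP-D3(BJ)/def2-TZVP, 25.9 kcal/mol at ωB97X-D/def2-TZVP and 21.4 kcal/mol at ωB97M-V/def2-TZVP. Taken one at a time, set against B3LYP-D3(BJ)/def2-SVP, B3LYP/6-31G(d)//B3LYP-D3(BJ)/def2-SVP raises the barrier, counted from the separated molecules, by 7.0 kcal/mol; both barriers are in electronic energy in the gas phase. In the same way, set against B3LYP-D3(BJ)/def2-SVP, B3LYP-D3(BJ)/def2-TZVP//B3LYP-D3(BJ)/def2-SVP raises the barrier, counted from the separated molecules, by 6.0 kcal/mol; both barriers are in electronic energy in the gas phase. Likewise, set against B3LYP-D3(BJ)/def2-SVP, ωB97X-D/def2-TZVP//B3LYP-D3(BJ)/def2-SVP raises the barrier, counted from the separated molecules, by 6.5 kcal/mol; both barriers are in electronic energy in the gas phase.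

That leaves where the step leads. The calculation finds a reaction energy that comes to 0.7 kcal/mol in electronic energy between the separate, relaxed molecules of the two sides at ωB97M-V/def2-TZVP//B3LYP-D3(BJ)/def2-SVP in the gas phase. The blind forecast of -4.0 kcal/mol for the reaction energy in electronic energy between the separate, relaxed molecules of the two sides at ωB97M-V/def2-TZVP//B3LYP-D3(BJ)/def2-SVP in the gas phase was 4.7 kcal/mol too low. The path shows a reaction energy that comes to 6.8 kcal/mol in electronic energy between the minima at the two ends of the path at ωB97M-V/def2-TZVP//B3LYP-D3(BJ)/def2-SVP in the gas phase. It also shows a reaction energy that comes to 14.1 kcal/mol in electronic energy between the minima at the two ends of the path at B3LYP-D3(BJ)/def2-SVP in the gas phase.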